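`FC(F)(F)/[CH:2]=[CH:9]/[CH:4]=[CH2:6].NC(=O)[CH:1]=[CH2:7]`

Two bonds have to be made in this cycloaddition: C6-C7 and C2-C1. Neither exists in the starting molecules, and no bond present at the outset is lost altogether. The changes elsewhere are changes of order. C9-C2 drops to a single bond, C6-C4 drops to a single bond, and C7-C1 drops to a single bond, while C4-C9 rises to a double bond. The trifluoromethyl member serves as the drawing to read: `FC(F)(F)/[CH:2]=[CH:9]/[CH:4]=[CH2:6].NC(=O)[CH:1]=[CH2:7]>>NC(=O)[C@H:1]1[C@@H:2](C(F)(F)F)[CH:9]=[CH:4][CH2:6][CH2:7]1`. The diene `[CH2:6]=[CH:4]/[CH:9]=[CH:2]/C(F)(F)F` supplies the chain C2, C9, C4, C6, and the amide `[CH2:7]=[CH:1]C(N)=O` supplies C1 and C7, with the amide group on C1. C6 and C7 are the two methylene ends, and C6-C7 joins them. C2 and C1 are the two carbons that carry groups, and C2-C1 joins those. The reacting atoms C1, C2, C9, C4, C6 and C7 form a ring of six atoms, and in the drawn product C4-C9 is the one double bond left in that ring. The group on C2 and the amide group on C1 end up on neighbouring ring atoms.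

All nine members share this skeleton and this amide. One position varies: the group on C2. That group sits directly on an atom of one new bond, C2-C1, while C6, an atom of the other new bond, lies three bonds away from C2 along the diene chain. The drawings sort the members by the atom that is attached to C2. Three members have carbon there: the methyl, the ethyl and the trifluoromethyl group, the last with three fluorines on that carbon. Two have sulfur: the methylthio group, with a methyl group on sulfur, and the methylsulfonyl group, whose sulfur also bears two oxygens. Two have oxygen: the methoxy group, and the acetoxy group, whose oxygen continues to a carbonyl carbon with its own methyl group. The nitro group puts nitrogen on C2, drawn with a formal positive charge on nitrogen and a formal negative charge on one oxygen. The fluoro group puts a single fluorine atom there and has nothing beyond it. The methoxy and methylthio groups are drawn alike, with sulfur in the place of oxygen.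

Three things stay open. How high is the barrier for each member? Where do the two new bonds stand at the transition state? And which other quantity changes from member to member along with the barrier?

What follows is electronic energy at ωB97M-V/def2-TZVP on geometries from B3LYP-D3(BJ)/def2-SVP in the gas phase wherever nothing else is named, with each barrier counted from the separated molecules. Among the carbon-bound groups, the barrier in electronic energy above the separated molecules at ωB97M-V/def2-TZVP//B3LYP-D3(BJ)/def2-SVP in the gas phase for the trifluoromethyl member, 15.7 kcal/mol, is lower than that for the methyl member, 17.4 kcal/mol. For the sulfur of the methylthio group, the calculation gives a 14.1 kcal/mol barrier in electronic energy above the separated molecules at ωB97M-V/def2-TZVP//B3LYP-D3(BJ)/def2-SVP in the gas phase for the methylthio member. The third carbon-bound group meets the nitrogen-bound one in the next pair, where the barrier in electronic energy above the separated molecules at ωB97M-V/def2-TZVP//B3LYP-D3(BJ)/def2-SVP in the gas phase for the nitro member, 13.7 kcal/mol, is lower than that for the ethyl member, 17.1 kcal/mol. The methylsulfonyl and acetoxy groups make another pair, in which the barrier in electronic energy above the separated molecules at ωB97M-V/def2-TZVP//B3LYP-D3(BJ)/def2-SVP in the gas phase for the methylsulfonyl member, 11.9 kcal/mol, is lower than that for the acetoxy member, 14.0 kcal/mol. A further pair sets oxygen and fluorine on C2 side by side, and the barrier in electronic energy above the separated molecules at ωB97M-V/def2-TZVP//B3LYP-D3(BJ)/def2-SVP in the gas phase for the methoxy member, 16.6 kcal/mol, and that for the fluoro member, 16.4 kcal/mol, are about the same. The nine members cover a range of 5.5 kcal/mol between the lowest and the highest value of the barrier in electronic energy above the separated molecules at ωB97M-V/def2-TZVP//B3LYP-D3(BJ)/def2-SVP in the gas phase in the series.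

The state of the bonds at the saddle point comes next, and for it by bond order is meant the Wiberg bond order in the IAO basis, at B3LYP-D3(BJ)/def2-SVP. Where on the path do these saddle points lie? The transition state is early in all nine members. Which of the two new bonds has come further? At the transition state of the methylthio member, C2-C1 is less advanced than C6-C7, and at the transition state of the nitro member, C2-C1 is less advanced than C6-C7. At the transition state of the methoxy member, C2-C1 is less advanced than C6-C7, and at the transition state of the acetoxy member, C2-C1 is less advanced than C6-C7. In numbers, C6-C7 has made 48% of its change in bond order at the transition state of the methylthio member, and C2-C1 has made 24% of its change in bond order. For comparison with oxygen in the corresponding place, C6-C7 has made 47% of its change in bond order at the transition state of the methoxy member, and C2-C1 has made 23% of its change in bond order.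

The distances give a second view of the two new bonds, taken again by the atom attached to the diene. With carbon there, the optimised structures have lengths of 2.10 Å for C6-C7 and 2.42 Å for C2-C1 at the transition state of the trifluoromethyl member, lengths of 2.09 Å for C6-C7 and 2.46 Å for C2-C1 at the transition state of the methyl member and lengths of 2.10 Å for C6-C7 and 2.45 Å for C2-C1 at the transition state of the ethyl member. With sulfur there, the saddle points show lengths of 2.04 Å for C6-C7 and 2.51 Å for C2-C1 at the transition state of the methylthio member and lengths of 2.11 Å for C6-C7 and 2.41 Å for C2-C1 at the transition state of the methylsulfonyl member. With oxygen there, the calculation has lengths of 2.08 Å for C6-C7 and 2.48 Å for C2-C1 at the transition state of the acetoxy member and lengths of 2.04 Å for C6-C7 and 2.50 Å for C2-C1 at the transition state of the methoxy member. The remaining two members complete the set with lengths of 2.10 Å for C6-C7 and 2.44 Å for C2-C1 at the transition state of the nitro member and lengths of 2.14 Å for C6-C7 and 2.41 Å for C2-C1 at the transition state of the fluoro member. Does the C2-C1 distance at the transition state go along with the barrier?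

Among the nine members, in seven of the thirteen pairs that differ in both, the lower barrier in electronic energy above the separated molecules at ωB97M-V/def2-TZVP//B3LYP-D3(BJ)/def2-SVP in the gas phase goes with the shorter C2-C1 distance at the transition state, in the other six with the longer: the two do not go one way together; in twelve further pairs the barrier differs though that distance does not.

Now the reaction energies. The three carbon-bound groups come to a reaction energy for the trifluoromethyl member of -45.7 kcal/mol in electronic energy between the separate, relaxed molecules of the two sides at ωB97M-V/def2-TZVP//B3LYP-D3(BJ)/def2-SVP in the gas phase, a reaction energy for the methyl member of -44.5 kcal/mol in electronic energy between the separate, relaxed molecules of the two sides at ωB97M-V/def2-TZVP//B3LYP-D3(BJ)/def2-SVP in the gas phase and a reaction energy for the ethyl member of -44.4 kcal/mol in electronic energy between the separate, relaxed molecules of the two sides at ωB97M-V/def2-TZVP//B3LYP-D3(BJ)/def2-SVP in the gas phase. The two sulfur-bound groups give a reaction energy for the methylthio member of -45.9 kcal/mol in electronic energy between the separate, relaxed molecules of the two sides at ωB97M-V/def2-TZVP//B3LYP-D3(BJ)/def2-SVP in the gas phase and a reaction energy for the methylsulfonyl member of -48.5 kcal/mol in electronic energy between the separate, relaxed molecules of the two sides at ωB97M-V/def2-TZVP//B3LYP-D3(BJ)/def2-SVP in the gas phase. The two oxygen-bound groups give a reaction energy for the acetoxy member of -46.9 kcal/mol in electronic energy between the separate, relaxed molecules of the two sides at ωB97M-V/def2-TZVP//B3LYP-D3(BJ)/def2-SVP in the gas phase and a reaction energy for the methoxy member of -43.9 kcal/mol in electronic energy between the separate, relaxed molecules of the two sides at ωB97M-V/def2-TZVP//B3LYP-D3(BJ)/def2-SVP in the gas phase. The remaining two members stand at a reaction energy for the nitro member of -48.0 kcal/mol in electronic energy between the separate, relaxed molecules of the two sides at ωB97M-V/def2-TZVP//B3LYP-D3(BJ)/def2-SVP in the gas phase and a reaction energy for the fluoro member of -48.8 kcal/mol in electronic energy between the separate, relaxed molecules of the two sides at ωB97M-V/def2-TZVP//B3LYP-D3(BJ)/def2-SVP in the gas phase. Does the reaction energy go along with the barrier here?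

Among the nine members, in nineteen of the twenty-one pairs that differ in both, the lower barrier in electronic energy above the separated molecules at ωB97M-V/def2-TZVP//B3LYP-D3(BJ)/def2-SVP in the gas phase goes with the lower reaction energy between the separate, relaxed molecules of the two sides, in the other two with the higher; in four further pairs the barrier differs though the reaction energy does not.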